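`F[C:6]1=[CH:3][CH2:2][S:9][CH:1]=[CH:4]1`

A: The one bond that has to break is S9-C2, and no bond has to form; the whole step is `F[C:6]1=[CH:3][CH2:2][S:9][CH:1]=[CH:4]1>>F/[C:6]([CH:3]=[CH2:2])=[CH:4]/[CH:1]=[S:9]`.

B: Walk me round the ring as drawn.

A: The ring has six members, five carbons and one sulfur. Going round from S9 we meet C2, C3, C6, C4 and C1, and C1 closes back onto S9. Fluorine stands on C6. C2 is the saturated carbon, a methylene between S9 and C3. The two ring double bonds are C3-C6 and C4-C1.

B: Now the open chain on the right of the arrow.

A: With S9-C2 broken, the ring is an open chain, and the drawn double bonds have moved. C2-C3 rises to a double bond. C6-C4 rises to a double bond. S9-C1 rises to a double bond. C3-C6 drops to a single bond, and C4-C1 drops to a single bond. Sulfur now stands at one end of the chain, doubly bonded to C1, and C2 is a methylene end at the other. Fluorine stays on C6, which now carries the middle double bond of the chain.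

B: Give the step its name.

A: The step drawn here, read from left to right, is a six-electron ring opening of a 2H-thiopyran, in which the bond from sulfur to the saturated ring carbon breaks, to an open-chain thiocarbonyl compound with a cis middle double bond.

B: Before we follow the path, state the conventions.

A: For the energies, unless something else is named, barriers are counted from the minimum at the reactant end of the path and given in electronic energy, in the gas phase, at B3LYP-D3(BJ)/def2-SVP. For the bonds, by bond order is meant the Wiberg bond order in the IAO basis.

B: Then let us walk the path, with our eyes on S9-C2, the bond that breaks.

A: 2% of the way along the stretch of the path in which the bonds change, the electronic energy at B3LYP-D3(BJ)/def2-SVP in the gas phase lies 4.3 kcal/mol above the minimum at the reactant end of the path; S9-C2 measures 1.97 Å (bond order 0.94).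

B: At what point has S9-C2 gone through the middle of its change?

A: S9-C2 reaches half of its change at 49% of the stretch of the path in which the bonds change.

B: Where does the transition state lie?

A: The transition state lies at 69% of that stretch.

B: How long is S9-C2 at that point?

A: 69% of the way along the stretch of the path in which the bonds change, the electronic energy at B3LYP-D3(BJ)/def2-SVP in the gas phase lies 20.9 kcal/mol above the minimum at the reactant end of the path; S9-C2 measures 2.61 Å (bond order 0.32).

B: How high is the barrier?

A: The calculation gives a barrier of 20.9 kcal/mol in electronic energy above the minimum at the reactant end of the path at B3LYP-D3(BJ)/def2-SVP in the gas phase. Beside it stands a barrier of 28.7 kcal/mol in electronic energy above the minimum at the reactant end of the path at ωB97M-V/def2-TZVP//B3LYP-D3(BJ)/def2-SVP in the gas phase.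

B: How far has the bond change come at the transition state?

A: Judged by how far the bond change has come at the transition state, 75% (under 40% early, over 60% late), the transition state is late; the per cent of the stretch says where it lies on the way, which is another measure. The path runs in one stage.

B: Carry on towards the right-hand side, and stay with S9-C2.

A: 99% of the way along the stretch of the path in which the bonds change, the electronic energy at B3LYP-D3(BJ)/def2-SVP in the gas phase lies 19.8 kcal/mol above the minimum at the reactant end of the path; S9-C2 measures 2.88 Å (bond order 0.15). At 99% of that stretch the path is not yet at its end: the energy there lies 2.9 kcal/mol above the minimum at the product end of the path. The step carries a reaction energy of 16.9 kcal/mol in electronic energy between the minima at the two ends of the path at B3LYP-D3(BJ)/def2-SVP in the gas phase. On the same geometries the more reliable ωB97M-V/def2-TZVP gives this step a reaction energy of +24.2 kcal/mol.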